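`c1c[c:8]([N:1]=[N+:7]=[N-:6])[n:3]cn1>>c1c[c:8]2[n:1][n:7][n:6][n:3]2cn1`

`Fc1c[c:8]([N:1]=[N+:7]=[N-:6])[n:3]cn1>>Fc1c[c:8]2[n:1][n:7][n:6][n:3]2cn1`

Each of the two reactions drawn here, read from left to right, is an azide-tetrazole ring closure.

What stays the same in the hydrogen member and the fluoro member is the whole working end of the molecule. Each starts as a pyrimidine, a six-membered ring of four carbons and two nitrogens, with one carbon between the two nitrogens. An azide chain hangs on ring carbon C8: N1 is the atom tied to the ring, N7 the middle one, N6 the free end. Right next to C8 stands ring nitrogen N3. In both reactions the free end of the azide bonds to that ring nitrogen, and N3-N6 is the new bond. No bond breaks as drawn. C8-N1, single in the azide, gains double-bond character. The one change from member to member sits on the ring carbon two bonds away from C8: the hydrogen member has a hydrogen there, the fluoro member a fluorine. That carbon is no reacting atom and is bonded to none, and it gains and loses no bond. Each product has two fused rings: the original six-membered ring and a new five-membered tetrazole ring of C8, N1, N7, N6 and N3, the two rings sharing C8 and N3.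

All barriers here are electronic energies from one level, B3LYP-D3(BJ)/def2-SVP; which barrier is the lower is said only for gaps over 1.0 kcal/mol; for either member a barrier is the height above the reactant at its lowest located minimum; both media are asked on one set of geometries, optimised in the gas phase.

In the gas phase the barrier is 21.0 kcal/mol for the hydrogen member and 22.6 kcal/mol for the fluoro member: the two lie 1.6 kcal/mol apart, and the hydrogen member has the lower barrier.

The barriers in a conductor-like polarizable continuum model of acetonitrile are 20.2 kcal/mol for the hydrogen member and 21.7 kcal/mol for the fluoro member; the gap is 1.5 kcal/mol, and the lower barrier is the hydrogen member's.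

Set against the gas phase, the conductor-like model of acetonitrile moves the hydrogen member's barrier by -0.8 kcal/mol and the fluoro member's by -0.9 kcal/mol; the fluoro member's barrier less the hydrogen member's makes a gap of +1.6 kcal/mol before the change and of +1.5 kcal/mol after, a move of 0.1 kcal/mol.

Taking the counted pairs of the class together, 424 pairs of 368 reactions, the same change of medium moves a barrier by 1.0 kcal/mol in the median and a pair's gap by 0.3 kcal/mol, sizes without sign; eight of ten gaps move by 0.5 kcal/mol or less; of the 82 pairs whose gap is called in the gas phase, the order is kept in the conductor-like model of acetonitrile by 59, turned round by none and too close to call for 23; this pair is one of those counted.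

Where a further pair of the class comes in, the gap in the gas phase stands for the gap in the conductor-like model of acetonitrile, give or take 0.5 kcal/mol in eight cases of ten; the barriers themselves move at least twice as far: 1.0 kcal/mol in the median against 0.3 kcal/mol; none of these numbers says how accurate the continuum model is.

The gap of this pair moves by 0.1 kcal/mol, which lies within the 0.5 kcal/mol of eight in ten; the hydrogen member has the lower barrier in the gas phase and in the conductor-like model of acetonitrile alike: the order holds.

How often such an estimate holds was counted on some computed cases of the class; for further cases it may hold less often.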